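Start with what hangs on the four reacting atoms in `C/[N:4]=[C:7](C)/[C:6](C)=[CH:9]\N`. N4 is an imine nitrogen that carries a methyl group. C7, its double-bond partner, has a methyl group too, and so does C6 next door. C9 at the other end of the chain bears one hydrogen and an amino group. The four atoms run N4, C7, C6, C9, with double bonds drawn at both ends of the chain and a single bond in the middle.

In the product `C[N:4]1[CH:9](N)[C:6](C)=[C:7]1C` the two chain ends are joined, so a ring of four atoms closes. C9-N4 forms. C7-N4 drops to a single bond, C6-C9 drops to a single bond, and C7-C6 rises to a double bond. Nothing breaks. C9 ends up with four single bonds, two of them to nitrogen atoms.

What would one expect from the drawings alone? The forecaster reasoned that giving up an open conjugated chain for a small ring should cost much more than it returns. It expected the amino group on C9 to help by sharing positive character that would build up there, and it expected N4 to take up the matching negative character. The barrier should then sit somewhat below that of the all-carbon ring closure. The forecaster argued that a closure so costly in energy should have a transition state that looks like the product, with the chain ends already close. It expected one continuous passage, with no intermediate on the way.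

Now follow the path itself, with two conventions set down beforehand. On the energies, what follows is electronic energy at B3LYP-D3(BJ)/def2-SVP in the gas phase wherever nothing else is named, with each barrier counted from the minimum at the reactant end of the path. On the bonds, by bond order is meant the Wiberg bond order in the IAO basis.

The thing to watch is the gap between the two chain ends. According to the calculation, at 24% of the stretch of the path in which the bonds change the electronic energy at B3LYP-D3(BJ)/def2-SVP in the gas phase is 46.3 kcal/mol above the minimum at the reactant end of the path, with C9-N4 at 2.33 Å (bond order 0.23).

Where is the top of the hill? The calculation puts it at a barrier of 48.7 kcal/mol in electronic energy above the minimum at the reactant end of the path at B3LYP-D3(BJ)/def2-SVP in the gas phase. A second functional on the same geometry gives a barrier of 48.6 kcal/mol in electronic energy above the minimum at the reactant end of the path at ωB97M-V/def2-TZVP//B3LYP-D3(BJ)/def2-SVP in the gas phase. On the height, the blind forecast of 38.0 kcal/mol for the barrier in electronic energy above the minimum at the reactant end of the path at B3LYP-D3(BJ)/def2-SVP in the gas phase came out 10.7 kcal/mol too low.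

As for its place along the way, the transition state comes at 41% of the stretch of the path in which the bonds change. On that point, the blind forecast that the transition state would be late does not hold: judged by how far the bond changes have come, the transition state is early.

Beyond the top, look again at the same pair of atoms and at the energy that goes with them. The calculation finds that at 73% of the stretch of the path in which the bonds change the electronic energy at B3LYP-D3(BJ)/def2-SVP in the gas phase is 41.1 kcal/mol above the minimum at the reactant end of the path, with C9-N4 at 1.86 Å (bond order 0.67).

On the course of the path as a whole, the blind forecast that the path would run in one stage holds: the path has a single stage.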